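In `CO[CH:9](OC)[c:5]1[n:8][o:2][c:3](=O)[o:6]1>>CO[CH:9](OC)[N:8]=[C:5]=[O:6].O=[C:3]=[O:2]`, where C9-N8 forms and C9-C5, N8-O2 and C3-O6 break, how high is the barrier of this step?

The step drawn here, read from left to right, is a loss of carbon dioxide from a dioxazolone to an isocyanate (the Lossen type).

C9-N8 forms, and C9-C5, N8-O2 and C3-O6 break: one bond made, three broken. In the same step C5-O6 rises to a double bond, and O2-C3 rises to a double bond.

Now see where these atoms sit in the reactant `CO[CH:9](OC)[c:5]1[n:8][o:2][c:3](=O)[o:6]1`. Its ring has five members, running C5, N8, O2, C3, O6 and back to C5. C3 stands between the two ring oxygens, O2 and O6, and carries a third oxygen outside the ring as a carbonyl group. C5 stands between N8 and O6, and its substituent outside the ring is C9. C9 is a carbon with one hydrogen and two methoxy groups. These three substituents remain on C9 through the step, and neither methoxy oxygen is among the atoms that change a bond. The reactant has no formal charges.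

With N8-O2 and C3-O6 broken, the ring is open at two places, and two fragments remain: O2, C3 and the carbonyl oxygen in one, N8, C5, O6 and the dimethoxymethyl group in the other. C9 begins on C5 and ends on N8, so it changes its neighbour inside the second fragment.

The products are the isocyanate `CO[CH:9]([N:8]=[C:5]=[O:6])OC` and carbon dioxide `O=[C:3]=[O:2]`. New in the isocyanate is N8 on C9, with C5 now a carbon carrying two double bonds, to N8 and to O6. In the carbon dioxide, C3 now bears two double bonds to oxygen, one of them to O2. Neither product has a ring.

In this class one molecule passes through the saddle point; level, geometries and harmonic frequencies: B3LYP-D3(BJ)/def2-SVP; an ideal gas, 298.15 K, 1 atm; barriers count from the reactant at its lowest located minimum. From electronic to Gibbs free energy a barrier adds three changes: zero-point energy, thermal enthalpy, and entropy times minus the temperature. 33.8 kcal/mol in electronic energy, 30.4 kcal/mol in free energy: a correction of -3.4 kcal/mol. One molecule keeps its translation and nearly all its rotation: the entropy term alone comes to -1.2 kcal/mol. In the 233 reactions counted for this class the median correction is -4.2 kcal/mol, four in five from -4.8 kcal/mol to -3.7 kcal/mol; here it lies over that range. A margin of 0.6 kcal/mol around the electronic barrier less 4.2 kcal/mol took in at least four in five of these reactions: keep it for a further reaction. Here: 29.6 kcal/mol with the median correction, 30.4 kcal/mol by the calculation: 0.8 kcal/mol apart, outside the margin. This step's electronic barrier is better taken from ωB97M-V/def2-TZVP, which on the same geometries gives 41.8 kcal/mol.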